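`O=c1o[cH:5][cH:1][cH:8][cH:3]1.O=[N+]([O-])/[CH:6]=[CH:4]/C1CC1>>O=C1O[C@@H:5]2[CH:1]=[CH:8][C@H:3]1[C@@H:6]([N+](=O)[O-])[C@@H:4]2C1CC1`

`O=c1o[cH:5][cH:1][cH:8][cH:3]1.CC/[CH:4]=[CH:6]/[N+](=O)[O-]>>CC[C@H:4]1[C@H:5]2OC(=O)[C@H:3]([CH:8]=[CH:1]2)[C@@H:6]1[N+](=O)[O-]`

The two reactions shown share their class: either one, taken from left to right as drawn, is a Diels-Alder reaction of a 2-pyrone with an alkene.

One swap separates the two drawings: the group on C4 is a cyclopropyl group in the cyclopropyl member and an ethyl group in the ethyl member. Left-hand side, each reaction: two separate molecules, the pyrone `O=c1cccco1` and an alkene whose double-bond carbons are C6 and C4, with the nitro group on C6 and the varied group on C4. Right-hand side, each reaction: one molecule, a bicyclic lactone, where the ester group of the former pyrone bridges a six-membered carbocycle.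

Bond changes, the same for both members. The right-hand side has two bonds that the left-hand side lacks: C3-C6 forms and C5-C4 forms. Nothing is cut apart; what goes are double bonds. C6-C4 drops to a single bond, C3-C8 drops to a single bond, C1-C5 drops to a single bond, and C8-C1 rises to a double bond.

Where the changed group sits: directly on a reacting atom, on both sides. On the left, it is bonded to C4, a double-bond carbon of the alkene. On the right, it is still bonded to C4, now a ring carbon joined to C5 through the new bond and to C6 through a single bond.

Reaction energies are ranked with their signs, the more negative being the lower, and not ranked at 1.0 kcal/mol or less apart; structures are not part of the comparison: reactants and products are those of B3LYP-D3(BJ)/def2-SVP, and so are the harmonic frequencies; for both members the reaction energy is taken between the separate, relaxed molecules of the two sides, right-hand side less left-hand side; only the kind of energy changes; level and medium stay B3LYP-D3(BJ)/def2-SVP and the gas phase; each free energy is that of ideal gases at 1 atm and 298.15 K; two molecules end as one in both reactions: translation and rotation are given up for vibration, a loss of entropy that the free energy counts and the electronic energy does not.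

The cyclopropyl member's reaction energy in electronic energy amounts to -24.1 kcal/mol, the ethyl member's to -25.3 kcal/mol; the ethyl member's reaction energy is the lower of the two, by 1.2 kcal/mol.

Taken in free energy, the reaction energy is -5.6 kcal/mol in the cyclopropyl member's case and -6.7 kcal/mol in the ethyl member's; the two differ by 1.1 kcal/mol, with the ethyl member the lower.

The difference, the ethyl member's reaction energy less the cyclopropyl member's, is what a formal exchange would cost or give: the ethyl member's reaction forwards together with the cyclopropyl member's backwards.

On going from electronic energy to free energy the reaction energy of the cyclopropyl member shifts by +18.5 kcal/mol, the one of the ethyl member by +18.6 kcal/mol; the difference between the two changes by 0.1 kcal/mol, from -1.2 kcal/mol to -1.1 kcal/mol.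

From 125 reactions of this class 178 pairs were formed and counted: a pair's difference changes by a median of 0.3 kcal/mol, against 18.7 kcal/mol for a reaction energy alone, both as sizes; in eight pairs out of ten the change is 0.7 kcal/mol or less; 124 pairs can be ranked in electronic energy, and in free energy the ranking is unchanged in 109, reversed in none and lost, as too close, in 15; that count includes this pair.

In the case of one more pair from this class, no correction is applied: the difference in electronic energy is taken over in free energy, and eight times out of ten that misses by 0.7 kcal/mol or less; of the 124 ranked pairs the ranking survives in 109; one reaction energy alone shifts by 18.7 kcal/mol in the median, at least double the 0.3 kcal/mol of a difference; whether the harmonic treatment is right in itself, these counts do not say.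

The rule, applied to this pair, misses by 0.1 kcal/mol, within the 0.7 kcal/mol allowed; the ethyl member stays the lower member, in electronic energy and in free energy.

How often such an estimate holds was counted on some computed cases of the class; for further cases it may hold less often.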